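Which bonds change in the step `[CH2:9]=[N+:6]=[N-:4].C[C:1]([N+](=O)[O-])=[CH2:5]>>C[C@@:1]1([N+](=O)[O-])[CH2:9][N:6]=[N:4][CH2:5]1`, and how high is its barrier?

The ring of atoms in which the bonds change has five members at the saddle point: C9, N6 and N4 from the chain of `[CH2:9]=[N+:6]=[N-:4]`, and C1 and C5 from the carbon-carbon double bond of `[CH2:5]=[C:1](C)[N+](=O)[O-]`. In that chain a methylene end, C9, is bonded to N6, and N6 to the terminal nitrogen N4; both links are drawn double, with a formal positive charge on N6 and a formal negative charge on N4. The other partner has a methylene end, C5, doubly bonded to C1, and C1 carries a methyl group and a nitro group. The labels fix which way round the two partners meet: the carbon end C9 bonds to C1, the carbon with the two substituents, and the terminal nitrogen N4 bonds to the methylene end C5. Two new bonds therefore form, C9-C1 and N4-C5, and each partner is joined to the other at both of its ends. C9-N6 drops to a single bond, and C1-C5 drops to a single bond. No hydrogen moves and no atom leaves, so the product holds every atom of both partners.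

As drawn, the product is a five-membered ring running C1, C9, N6, N4, C5 and back to C1, with a double bond between the two nitrogens and no formal charge on N6 or N4. C1 keeps its methyl group and its nitro group and is bonded to both ring methylene groups, C9 and C5. Each of those methylene groups stands between C1 and a ring nitrogen, and only the labels tell which partner it came from.

That leaves the height of the barrier. No structure was relaxed in a solvent: each number there rests on single points at the gas-phase geometries and is set against the gas phase; energies are electronic, at B3LYP-D3(BJ)/def2-SVP, the barrier counted from the complex of the two partners; 0.5 kcal/mol or less counts as about the same. For this saddle point the calculation gives a barrier of 15.4 kcal/mol in the gas phase. The conductor-like model lowers the barrier by 1.4 kcal/mol in acetonitrile and lowers it by 0.7 kcal/mol in toluene. SMD lowers the barrier by 1.7 kcal/mol in acetonitrile and lowers it by 0.8 kcal/mol in toluene. The conductor-like model and SMD lie within 0.5 kcal/mol of each other in the barrier, for each solvent. The charges are IAO charges. The labelled atoms are C9, N6 and N4 of the chain and C1 and C5 of the carbon-carbon double bond as drawn: C9-C1 forms, N4-C5 forms, C9-N6 drops to a single bond, C1-C5 drops to a single bond, and N6-N4 is drawn double on both sides. The labelled atoms bear 0.31 e less charge, whatever its sign, at the transition state than at the reactant end of the path. Of every 100 steps computed alike whose labelled atoms bear over 0.10 e less charge, signs aside, at the transition state, acetonitrile in the conductor-like model lowers the barrier in 31, leaves it about the same in 36 and raises it in 33: this step is one of the 31 with the lower barrier; in SMD acetonitrile lowers this step's barrier.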